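The acetoxy member: `CC(=O)O[C:8]1=[CH:2][C@H:6](C)[O:9]1>>CC(=O)O[C:8](/[CH:2]=[CH:6]/C)=[O:9]`

The dimethylcarbamoyl member: `CN(C)C(=O)[C:8]1=[CH:2][C@@H:6](C)[O:9]1>>CN(C)C(=O)[C:8](/[CH:2]=[CH:6]/C)=[O:9]`

Taken from left to right as drawn, the one reaction is a four-electron ring opening of a 2H-oxete and so is the other.

One group is swapped between the two structures: on C8 the acetoxy member carries an acetoxy group, bonded through its single-bonded oxygen, and the dimethylcarbamoyl member carries a dimethylcarbamoyl group, bonded through its carbonyl carbon. Left-hand side, both members: a four-membered ring of one oxygen and three carbons, with one double bond in the ring. Reading round that ring by label gives O9, C8, C2, C6, with the double bond between C8 and C2, and C6 is a stereocentre bearing a methyl group and a hydrogen. Right-hand side, both members: an open chain, the ring gone. O9-C6 breaks. O9-C8 rises to a double bond, so C8 is now a carbonyl carbon. C2-C6 rises to a double bond, drawn trans, and C8-C2 drops to a single bond. The swapped group sits directly on C8, an atom whose bonds change, on both sides: on the left on a ring carbon between O9 and C2, on the right on the carbonyl carbon of the chain.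

Structures are not part of the comparison: reactants and products are those optimised at B3LYP-D3(BJ)/def2-SVP for both levels; only the level changes; the reaction energies stay electronic and in the gas phase; either member's reaction energy is a difference between the reactant and the product, each at its lowest located minimum: right-hand side less left-hand side; which member has the lower, that is the more negative, reaction energy is said only for differences above 1.0 kcal/mol.

At B3LYP/def2-SVP, -35.5 kcal/mol is computed as the reaction energy of the acetoxy member, -27.1 kcal/mol as that of the dimethylcarbamoyl member; the difference comes to 8.4 kcal/mol, and the lower value belongs to the acetoxy member.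

For the reaction energy at B3LYP-D3(BJ)/def2-SVP the calculation returns -35.5 kcal/mol for the acetoxy member and -27.5 kcal/mol for the dimethylcarbamoyl member: the acetoxy member is lower in reaction energy by 8.0 kcal/mol.

The dimethylcarbamoyl member's reaction energy less the acetoxy member's equals the energy of an exchange on paper, in which the dimethylcarbamoyl member's reaction runs forwards and the acetoxy member's backwards.

The acetoxy member's reaction energy shifts by 0.0 kcal/mol between B3LYP/def2-SVP and B3LYP-D3(BJ)/def2-SVP; the dimethylcarbamoyl member's shifts by -0.4 kcal/mol; that takes the difference from +8.4 kcal/mol to +8.0 kcal/mol: a change of 0.4 kcal/mol.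

The count for this class covers 368 pairs built from 264 reactions: 0.3 kcal/mol is the median size of a difference's change, 0.6 kcal/mol that of a reaction energy's shift; in eight pairs out of ten the change is 0.6 kcal/mol or less; 310 pairs can be ranked at B3LYP/def2-SVP, and at B3LYP-D3(BJ)/def2-SVP the ranking is unchanged in 297, reversed in none and lost, as too close, in 13; this pair was itself counted.

In the case of one more pair from this class, carry the difference at B3LYP/def2-SVP over unchanged; eight times out of ten the difference at B3LYP-D3(BJ)/def2-SVP lies within 0.6 kcal/mol of that; the ranking is kept in 297 of 310 ranked pairs; one reaction energy alone shifts by 0.6 kcal/mol in the median, at least double the 0.3 kcal/mol of a difference; what is measured is the change of level, not the error of either level.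

Carried over unchanged, this pair's difference would be off by 0.4 kcal/mol, within the 0.6 kcal/mol allowed; and the acetoxy member keeps the lower reaction energy from B3LYP/def2-SVP to B3LYP-D3(BJ)/def2-SVP.

How often such an estimate holds was counted on some computed cases of the class; for further cases it may hold less often.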